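What could the forecaster see, and what lay out of its sight? It had the structures, the bonds that change, the level, the medium and the questions put to it; of the numbers of the calculation it had none. The reaction as drawn is `CC[S@@:1](=O)C(C)C.C[C:5](=[O:3])[O:4][OH:2]>>CC[S@@:1](=O)(C(C)C)=[O:2].C[C:5]([OH:3])=[O:4]`. The step drawn here, read from left to right, is an oxidation of a sulfoxide to a sulfone by a peracid. Partner A is `CC[S@@:1](=O)C(C)C`, which bears S1, and partner B is `C[C:5](=[O:3])[O:4][OH:2]`, which bears O2, O3, O4, C5 and H2.

The labels settle what must change. S1 carries an ethyl group, an isopropyl group and one oxygen on the left, and a further oxygen, O2, on the right. S1-O2 forms and O2-O4 breaks. O2-H2 breaks and H2-O3 forms. O4-C5 rises to a double bond and C5-O3 drops to a single bond.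

What would such a reading give for the barrier? The forecaster reasoned that the oxygen already on S1 would draw density away from sulfur. It concluded that the sulfoxide would be a weak nucleophile and that the barrier should be correspondingly raised. It assumed that the gas phase would offer nothing to stabilise the transition state. The forecaster reasoned that a weak nucleophile should push the transition state further along. It expected O2-O4 to be substantially stretched and S1-O2 to have come a good way, and it judged the transition state to be central. The forecaster thought that the proton would stay largely on O2 at the saddle point. It reasoned that O3 would become basic enough to take the proton only once the peroxide bond was well broken. It expected O2-H2 to be lengthened only slightly and H2-O3 to remain a long contact.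

Does anything sit between the two ends of the path? The path runs in one stage, through a saddle point with a single imaginary frequency of 333i cm-1.

Where, then, is the proton? The calculation has O2-H2 measuring 0.99 Å at the reactant end of the path and O2-H2 measuring 1.00 Å at the transition state. The forecast of 1.03 Å for O2-H2 was 0.03 Å too long, which counts as a hit.

The other side of the proton needs its own check. The path closes on H2-O3 measuring 1.00 Å at the product end of the path, and the saddle point shows H2-O3 measuring 1.69 Å at the transition state. The forecast of 1.55 Å for H2-O3 was 0.14 Å too short.

What about the bonds between the heavier atoms? The new contact to sulfur has S1-O2 measuring 2.15 Å, against S1-O2 measuring 1.49 Å at the product end of the path. The peroxide link goes from O2-O4 measuring 1.43 Å at the reactant end of the path to O2-O4 measuring 1.78 Å at the transition state.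

Lengths of different bonds need a common scale. By bond order is meant the Wiberg bond order in the IAO basis, by charge the IAO charge, at B3LYP-D3(BJ)/def2-SVP. S1-O2 has made 28% of its change in bond order at the transition state, and O2-O4 has made 45% of its change in bond order. H2-O3 has made 12% of its change in bond order, and O2-H2 has made 4% of its change in bond order. The four forming and breaking bonds have made 22% of their change in bond order on average. The blind forecast that the transition state would be central does not hold: this is an early transition state.

On the sequence, along the path S1-O2 lags behind O2-O4, and along the path H2-O3 and O2-H2 change together. Which atoms carry the motion over the saddle? O2-O4 makes up 52% of the stretching of the four forming and breaking bonds in the imaginary mode, and S1-O2 makes up 44% of the stretching of the four forming and breaking bonds in the imaginary mode.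

Which way has charge run between the partners? The gap from the HOMO of partner B to the LUMO of partner A at B3LYP-D3(BJ)/def2-SVP, 8.7 eV, is larger than the gap from the HOMO of partner A to the LUMO of partner B at B3LYP-D3(BJ)/def2-SVP, 5.5 eV. Partner A has given up 0.39 e of charge at the transition state, and partner B has taken up 0.39 e of charge at the transition state.

The energy remains to be asked about. What follows is free energy (harmonic, 1 M) at ωB97M-V/def2-TZVP on geometries from B3LYP-D3(BJ)/def2-SVP in the gas phase wherever nothing else is named, with each barrier counted from the complex of the two partners. What does the saddle-point geometry cost each partner, and what comes back through their contact? The electronic distortion energy of partner A at B3LYP-D3(BJ)/def2-SVP in the gas phase, 2.3 kcal/mol, is smaller than that of partner B, 21.1 kcal/mol. Against that stands an electronic interaction energy of -20.2 kcal/mol between the two distorted partners at the transition state at B3LYP-D3(BJ)/def2-SVP in the gas phase.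

The step as a whole comes with a reaction energy in free energy (harmonic, 1 M) between the minima at the two ends of the path at ωB97M-V/def2-TZVP//B3LYP-D3(BJ)/def2-SVP in the gas phase that comes to -76.3 kcal/mol.

How firm is the height of the saddle point? With the saddle point and the minima on both sides kept as optimised at B3LYP-D3(BJ)/def2-SVP, the barrier in free energy (harmonic, 1 M) above the complex of the two partners in the gas phase comes to 12.4 kcal/mol at B3LYP-D3(BJ)/def2-SVP, 10.9 kcal/mol at B3LYP/6-31G(d), 10.5 kcal/mol at B3LYP-D3(BJ)/def2-TZVP, 21.2 kcal/mol at ωB97X-D/def2-SVP and 21.1 kcal/mol at ωB97M-V/def2-TZVP. The blind forecast of 22.0 kcal/mol for the barrier in free energy (harmonic, 1 M) above the complex of the two partners at ωB97M-V/def2-TZVP//B3LYP-D3(BJ)/def2-SVP in the gas phase was 0.9 kcal/mol too high, which counts as a hit.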